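In `C/[CH:8]=[NH+:1]\[C-:3](N)O.C[CH2:2]C>>C[CH2:8][NH:1][C:3](N)(O)[CH:2](C)C`, the bonds to be made are C3-C2 and C8-H2, and the bond to be broken is C2-H2. A carbon-carbon bond forms, a carbon-hydrogen bond forms, a carbon-hydrogen bond breaks and a carbon-nitrogen double bond becomes a single bond: this step and the other members of its class, steps that start from two molecules, taken from a public data set and computed anew, share this pattern of bonds. In the steps of one class the same bonds change and the same ones share an atom; the members have at most 10 non-hydrogen atoms.

What are the two molecules? One is an open chain with C8, N1 and C3 as its backbone. C8 bears a methyl group and one hydrogen, and it is doubly bonded to N1. N1 bears one hydrogen and a formal positive charge, and it is singly bonded to C3. C3 bears an amino group and a hydroxyl group and carries a formal negative charge. The other molecule is propane. C2 is its central carbon, with two methyl groups, H2 and one further hydrogen.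

Where does H2 end up? It is bonded to C2 in propane and to C8 in the product. C2, the carbon that gives up H2, is also the carbon that bonds to C3.

What is new in the product? C3 now bears C2 as a fourth substituent and has no formal charge, and C2 is the central carbon of an isopropyl group. C8 now bears two hydrogens, one of them the former H2, and a single bond to N1, which has no formal charge.

In this class two molecules meet at the saddle point; its barriers here are measured from the separated molecules, at B3LYP-D3(BJ)/def2-SVP, gas phase, on that level's own geometries and harmonic frequencies. Zero-point energy is what a molecule's vibrations keep at absolute zero; a barrier takes in its change from starting point to saddle point. -2.0 kcal/mol: that is the correction of this step, whose barrier is 22.3 kcal/mol in electronic energy and 20.3 kcal/mol with zero-point energy. 64 steps of the class are counted: their median correction is -0.9 kcal/mol, and four of five run from -1.6 kcal/mol to -0.2 kcal/mol; this step's correction lies under that range. A margin of 0.7 kcal/mol around the electronic barrier less 0.9 kcal/mol took in at least four in five of these steps: keep it for a further step. Applied here the rule yields 21.4 kcal/mol, the calculation 20.3 kcal/mol; that leaves 1.1 kcal/mol, which is outside the margin.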